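The question is which bonds change in `COC(=O)[N-:4][N+:2](C)=[CH2:6].[CH2:8]=[CH2:5]>>COC(=O)[N:4]1[N:2](C)[CH2:6][CH2:8][CH2:5]1`, what ring results, and how high the barrier is.

Two bonds have to be made, and two others have to go from double to single. C6-C8 forms, joining the methylene end of the nitrogen partner to one carbon of ethene. N4-C5 forms, joining the negatively charged nitrogen to the other carbon of ethene. C6-N2 drops to a single bond, and C8-C5 drops to a single bond. No atom leaves: every atom of both reactants is found again in the product.

Now the structures. The nitrogen partner `[CH2:6]=[N+:2](C)[N-:4]C(=O)OC` holds a chain of three reacting atoms: C6, N2 and N4. C6 is a methylene carbon, double-bonded to N2. N2 bears a methyl group and a formal positive charge. N4 is bonded to N2, bears a formal negative charge and carries the methoxycarbonyl group. The ends of this chain are C6 and N4, and those are the atoms that take up new bonds. Ethene `[CH2:8]=[CH2:5]` offers two carbons, C8 and C5, joined by a double bond. They are equivalent as drawn, so no choice of orientation arises: the labels only keep track of which end meets which.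

The chain and the ethene unit close up into a ring. In `COC(=O)[N:4]1[CH2:5][CH2:8][CH2:6][N:2]1C` the ring is five-membered and runs N4, N2, C6, C8, C5 and back to N4. The nitrogen-nitrogen bond stays as it is drawn, a single bond on both sides. N2 keeps its methyl group and N4 its methoxycarbonyl group. Both formal charges are gone in the product, a neutral molecule with only single bonds in its ring. What remains is the height of the saddle point between the complex of the two partners and the product.

No structure was relaxed in a solvent: each number there rests on single points at the gas-phase geometries and is set against the gas phase; energies are electronic, at B3LYP-D3(BJ)/def2-SVP, the barrier counted from the complex of the two partners; 0.5 kcal/mol or less counts as about the same. The calculation finds a barrier of 6.1 kcal/mol in the gas phase for this step. The conductor-like model raises the barrier by 1.8 kcal/mol in acetonitrile and raises it by 1.0 kcal/mol in toluene. SMD raises the barrier by 0.9 kcal/mol in acetonitrile and lowers it by 0.1 kcal/mol in toluene: the second counts as about the same as in the gas phase. The two continuum models part most for toluene: SMD gives a barrier 1.1 kcal/mol lower than the conductor-like model. Charges are IAO charges. The labelled atoms are C6, N2 and N4 of the chain and C8 and C5 of ethene; C6-C8 and N4-C5 form at them, C6-N2 drops to a single bond and C8-C5 drops to a single bond. The labelled atoms bear 0.18 e less charge, whatever its sign, at the transition state than at the reactant end of the path. In every 100 steps computed alike whose labelled atoms bear over 0.10 e less charge, signs aside, at the transition state, acetonitrile in the conductor-like model lowers the barrier in 31, raises it in 33 and leaves it about the same in 36: this step belongs to the 33 with the higher barrier; in SMD acetonitrile raises this step's barrier.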